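Which way round does `[N-]=[N+]=Cc1ccccc1` add across the triple bond of `C#CCC(F)F`, and how do the two ways compare in the calculation?

Let us begin with what the two ways share, and take it slowly. Both start from the same two molecules. The labelled drawing of the one is `c1ccc([CH:1]=[N+:6]=[N-:9])cc1`: C1 carries the phenyl ring and a hydrogen, and it is joined to N6, which is joined in turn to N9. The labelled drawing of the other is `FC(F)C[C:2]#[CH:4]`: its triple bond runs between C2, which carries the difluoroethyl chain, and C4, the end carbon with its hydrogen. Now look at the ends. C1 and N9 are the two ends of the three-atom chain, and C2 and C4 are the two ends of the triple bond. Each end of the chain takes one carbon of the triple bond, so each product is a five-membered ring holding C1, N6, N9, C2 and C4. Both new bonds form in the same step. In each product C1-N6 drops to a single bond, and the triple bond between C2 and C4 ends as a double bond in the ring.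

The fork lies in which carbon goes to which end. One way is drawn as `c1ccc([CH:1]=[N+:6]=[N-:9])cc1.FC(F)C[C:2]#[CH:4]>>FC(F)C[C:2]1=[CH:4][C@H:1](c2ccccc2)[N:6]=[N:9]1`. Here C1-C4 forms and N9-C2 forms, and the carbon with the chain ends up bonded to nitrogen. This is the substituted carbon at nitrogen path. The other way is drawn as `c1ccc([CH:1]=[N+:6]=[N-:9])cc1.FC(F)C[C:2]#[CH:4]>>FC(F)C[C:2]1=[CH:4][N:9]=[N:6][C@H:1]1c1ccccc1`. There C1-C2 forms and N9-C4 forms, and the carbon with the chain ends up bonded to carbon. This is the substituted carbon at carbon path. That leaves three questions for us. What does each transition state look like? How high does each path reach from the shared start? And what sets the two transition states apart?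

Take the substituted carbon at nitrogen path. Its reacting atoms form a ring of five atoms at the saddle point. The optimised structure has lengths of 2.21 Å for C1-C4 and 2.34 Å for N9-C2 at the transition state of the substituted carbon at nitrogen path. Before we go on to how far these bonds have come, one note on the measure: the bond orders are of Wiberg's kind, in the IAO basis, at B3LYP-D3(BJ)/def2-SVP. How far, then, have they come? On average the two forming bonds stand at 27% of their change in bond order at the transition state of the substituted carbon at nitrogen path.

Now turn to the substituted carbon at carbon path. Its reacting atoms also form a ring of five atoms at the saddle point. The optimised structure here has lengths of 2.27 Å for C1-C2 and 2.24 Å for N9-C4 at the transition state of the substituted carbon at carbon path. And the progress of this pair? On average the two forming bonds stand at 27% of their change in bond order.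

Next come the heights, and both are counted from the same start. For all that follows on energies, unless the sentence names something else, read every energy as electronic energy at ωB97M-V/def2-TZVP on geometries from B3LYP-D3(BJ)/def2-SVP in the gas phase and every barrier as measured from the separated molecules. The calculation then places the two saddle points like this: the barrier in electronic energy above the separated molecules at ωB97M-V/def2-TZVP//B3LYP-D3(BJ)/def2-SVP in the gas phase on the substituted carbon at carbon path, 15.0 kcal/mol, and that on the substituted carbon at nitrogen path, 15.6 kcal/mol, are about the same. What is the gap between them? The barrier in electronic energy above the separated molecules at ωB97M-V/def2-TZVP//B3LYP-D3(BJ)/def2-SVP in the gas phase of the substituted carbon at nitrogen path and that of the substituted carbon at carbon path lie 0.6 kcal/mol apart, which counts as about the same. That brings us to the verdict: the substituted carbon at carbon path and the substituted carbon at nitrogen path lie too close to name a winner. And the two products, measured against the shared start? The reaction energy in electronic energy between the separate, relaxed molecules of the two sides at ωB97M-V/def2-TZVP//B3LYP-D3(BJ)/def2-SVP in the gas phase on the substituted carbon at carbon path, -54.0 kcal/mol, and that on the substituted carbon at nitrogen path, -54.5 kcal/mol, are about the same.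

Now the transition states themselves, one question at a time. How evenly does each pair of new bonds form? The synchronicity at the transition state of the substituted carbon at carbon path, 0.95, is larger than that at the transition state of the substituted carbon at nitrogen path, 0.86. Which of C1-C2 and N9-C4 has come further? C1-C2 and N9-C4 are about equally far along at the transition state of the substituted carbon at carbon path. And where on its path does each saddle point stand? The transition state is early in both paths.

The method used for the geometries has its own pair of barriers, and you can set them beside the pair above: the barrier in electronic energy above the separated molecules at B3LYP-D3(BJ)/def2-SVP in the gas phase on the substituted carbon at nitrogen path, 11.7 kcal/mol, is higher than that on the substituted carbon at carbon path, 10.0 kcal/mol.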